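`CCC(=O)[C:9]1=[C:2](C(F)(F)F)[O:1][C:4](=[O:6])[C:7]1=[O:10]`

A trifluoromethyl group on C2 and a propanoyl group on C9 are the two carbon substituents on the ring of this case, drawn as `CCC(=O)[C:9]1=[C:2](C(F)(F)F)[O:1][C:4](=[O:6])[C:7]1=[O:10]>>CCC(=O)[C:9]([C:2](C(F)(F)F)=[O:1])=[C:7]=[O:10].[C-:4]#[O+:6]`. The step drawn here, read from left to right, is a loss of carbon monoxide from a furan-2,3-dione to an alpha-oxoketene.

The reactant, `CCC(=O)[C:9]1=[C:2](C(F)(F)F)[O:1][C:4](=[O:6])[C:7]1=[O:10]`, is a five-membered ring of one oxygen and four carbons. Within that ring, O1 links C2 to the carbonyl carbon C4, which bears O6. C4 is bonded in turn to C7, a ketone carbon bearing O10, and C7 is bonded to C9, which a carbon-carbon double bond joins to C2. On the product side stand two separate molecules: the open-chain `CCC(=O)C(=C=O)C(=O)C(F)(F)F` and carbon monoxide, `[C-]#[O+]`.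

Two bonds break, O1-C4 and C4-C7. C4 leaves with O6 as its sole partner, and C4-O6, drawn double in the reactant, is drawn triple in the small product, with a formal negative charge on C4 and a formal positive charge on O6. No bond joins two atoms that were apart in the reactant; what is new lies between partners already bonded. O1, a ring oxygen bonded to two carbons in the reactant, keeps C2 as its one neighbour, and O1-C2 rises to a double bond. C9-C2 drops to a single bond. C7-C9 rises to a double bond, which makes C7 the central carbon of a ketene, flanked by C9 and O10. C2 is now the carbonyl carbon of a trifluoroacetyl group, and C9 bears that group and the propanoyl group as well as its double bond to C7.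

The geometries come from B3LYP-D3(BJ)/def2-SVP and stay the same at both levels; each reaction energy is taken between the separate, relaxed molecules of the two sides; the comparison is of electronic energies in the gas phase. From B3LYP-D3(BJ)/def2-SVP to ωB97M-V/def2-TZVP this step's reaction energy goes from 12.6 kcal/mol to 4.6 kcal/mol; that is a shift of -8.0 kcal/mol. In this class, with 350 steps counted, the same change of level shifts the reaction energy by -8.0 kcal/mol in the median, by -8.7 kcal/mol to -6.3 kcal/mol in eight of ten; this step, one of those counted, lies inside that span. With a further step of this class in hand, the class's rule gives that step's reaction energy at ωB97M-V/def2-TZVP as the one at B3LYP-D3(BJ)/def2-SVP less 8.0 kcal/mol, with a margin of 1.7 kcal/mol (how far that span reaches from its median); that margin is on the change of level alone. Worked on this step, 12.6 kcal/mol less 8.0 kcal/mol makes 4.6 kcal/mol: the value at ωB97M-V/def2-TZVP, to the tenth.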